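`[Au+:2]<-1(<-[C:4](c2cc(cc(Sc3c(C(OCC)=[O:3])[nH]c4ccc(cc34)Cl)c2[NH2:6])Cl)#[C:7]1C)<-[P:1](c1ccccc1)(c1ccccc1)c1ccccc1`

Next to the metal sit P1 and the alkyne carbons C4 and C7, and C7 also carries a methyl group. Here is the step: `[Au+:2]<-1(<-[C:4](c2cc(cc(Sc3c(C(OCC)=[O:3])[nH]c4ccc(cc34)Cl)c2[NH2:6])Cl)#[C:7]1C)<-[P:1](c1ccccc1)(c1ccccc1)c1ccccc1>>[Au:2](<-[P:1](c1ccccc1)(c1ccccc1)c1ccccc1)[C:4]1=[C:7](C)[NH2+:6]c2c(cc(cc12)Cl)Sc1c([nH]c2ccc(cc21)Cl)C(=[O:3])OCC`

Arrows mark ligand atoms that lend electrons to the metal, and arrows from neighbouring carbons stand for one side-on hold. A neural network potential named OrbMol v2 supplied both geometries and energies. In the starting complex Au2 bears triphenylphosphine, with its phenyl rings all on P1. The complex is a singly charged cation, treated without a counterion. The step is the closure of a five-membered ring by a neighbouring heteroatom on a gold-bound alkyne. As the drawing has it, C7-N6 forms, and Au2-C7 breaks.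

The incoming atom is N6, an amine nitrogen that bears H6. It sits on a benzene ring, and the neighbouring ring carbon holds C4. That benzene ring also carries a chlorine and a sulfur link. The sulfur leads to a chloroindole, and next to that link the indole bears an ethyl ester, whose carbonyl oxygen is O3. The new ring is built from C4, C7, N6 and the benzene carbons between N6 and C4. In the final drawing Au2 stays on C4, while N6 keeps H6 and carries the positive charge.

The drawing leaves some things open. How far apart do N6 and C7 stand at the saddle point? How far has Au2 left C7 by then? Does H6 come near O3 along the way? And what does the climb cost?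

Start with the atoms of the new ring. C7-N6 is 2.39 Å at the saddle and 1.50 Å after the step. At the transition state C4-C7 comes to 1.25 Å; it is 1.22 Å before the step and 1.34 Å after the step.

Now the metal. Au2-C7 passes from 2.29 Å through 2.70 Å in the transition structure to 3.07 Å. Au2-C4 runs from 2.30 Å before the step to 2.11 Å at the saddle point and to 2.06 Å after the step. The angle Au2-C4-C7 goes from 74° through 104° at the saddle point to 128°. At the saddle point the angle P1-Au2-C4 is 172°, after the step 178°.

Then the ester, out on the indole. The distance H6···O3 is 2.1 Å in the transition state, against 2.5 Å before the step and 1.7 Å after the step.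

On to the energies. OrbMol v2 was fitted to ωB97M-V/def2-TZVPD; a small network trained at that level on similar steps corrected its electronic energies. The electronic energies hold no zero-point energy. Gas-phase electronic energy is meant, measured from the starting minimum. The step takes a climb of 14.8 kcal/mol to the saddle point. The barrier comes from one starting conformer. Counted from the start, the final form is 14.5 kcal/mol lower. The final form then faces a barrier of 29.3 kcal/mol for the way back. The other steps of the cycle were not computed.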